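`[CH2:4]=[CH:5][CH:3]=[CH2:6].CO/[CH:2]=[CH:7]/C=O`

Bonds to be made: C4-C2 forms and C6-C7 forms. That joins the two ends of the four-carbon chain of `[CH2:4]=[CH:5][CH:3]=[CH2:6]` to the two alkene carbons of `CO/[CH:2]=[CH:7]/C=O`. In the drawn structures, C4-C5 drops to a single bond, C3-C6 drops to a single bond, C2-C7 drops to a single bond, and C5-C3 rises to a double bond. C2 carries the methoxy group and C7 carries the aldehyde group. The result is `CO[C@@H:2]1[CH2:4][CH:5]=[CH:3][CH2:6][C@H:7]1C=O`, a cyclohexene with those two groups on neighbouring ring carbons.

At the saddle point the reacting atoms form a ring of six atoms; the arrangement is exo, with the butadiene s-cis. The saddle point and the minima on both sides were optimised at B3LYP-D3(BJ)/def2-SVP in the gas phase; any other level below is a single point on those structures.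

Questions for myself: how high is the barrier at the level of the geometries? What does each of the remaining levels give for this same saddle point? How much of the number belongs to the dispersion term?

Convention for these notes: unless something else is named, an energy here is an electronic energy at B3LYP-D3(BJ)/def2-SVP in the gas phase, and a barrier is counted from the separated molecules.

Barriers, all levels in one go: keeping the structures of the saddle point and of the minima on both sides as B3LYP-D3(BJ)/def2-SVP gave them, the barrier in electronic energy above the separated molecules in the gas phase is 18.6 kcal/mol at B3LYP-D3(BJ)/def2-SVP, 28.3 kcal/mol at B3LYP/def2-SVP, 23.2 kcal/mol at B3LYP-D3(BJ)/def2-TZVP, 19.5 kcal/mol at M06-2X/6-31G(d), 23.9 kcal/mol at M06-2X/def2-TZVP and 16.1 kcal/mol at PBE0-D3(BJ)/def2-SVP.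

Reaction energies next. The level of the geometries comes out with a reaction energy of -35.7 kcal/mol in electronic energy between the separate, relaxed molecules of the two sides at B3LYP-D3(BJ)/def2-SVP in the gas phase. Leaving off the dispersion term, I have a reaction energy of -28.2 kcal/mol in electronic energy between the separate, relaxed molecules of the two sides at B3LYP/def2-SVP//B3LYP-D3(BJ)/def2-SVP in the gas phase. With the triple-zeta basis set there is a reaction energy of -27.5 kcal/mol in electronic energy between the separate, relaxed molecules of the two sides at B3LYP-D3(BJ)/def2-TZVP//B3LYP-D3(BJ)/def2-SVP in the gas phase. The two single points of the next family yield a reaction energy of -42.9 kcal/mol in electronic energy between the separate, relaxed molecules of the two sides at M06-2X/6-31G(d)//B3LYP-D3(BJ)/def2-SVP in the gas phase and a reaction energy of -35.7 kcal/mol in electronic energy between the separate, relaxed molecules of the two sides at M06-2X/def2-TZVP//B3LYP-D3(BJ)/def2-SVP in the gas phase. The remaining entry is a reaction energy of -45.6 kcal/mol in electronic energy between the separate, relaxed molecules of the two sides at PBE0-D3(BJ)/def2-SVP//B3LYP-D3(BJ)/def2-SVP in the gas phase.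

Now the shifts against the level of the geometries, same sequence. On the dispersion term: at B3LYP-D3(BJ)/def2-SVP, in electronic energy, the D3(BJ) dispersion term lowers the barrier, counted from the separated molecules, by 9.7 kcal/mol. On the basis set change: going from B3LYP-D3(BJ)/def2-SVP to B3LYP-D3(BJ)/def2-TZVP//B3LYP-D3(BJ)/def2-SVP, in electronic energy in the gas phase, raises the barrier, counted from the separated molecules, by 4.6 kcal/mol. Next level: going from B3LYP-D3(BJ)/def2-SVP to M06-2X/6-31G(d)//B3LYP-D3(BJ)/def2-SVP, in electronic energy in the gas phase, moves the barrier, counted from the separated molecules, by 0.9 kcal/mol, which counts as about the same. Then its partner: going from B3LYP-D3(BJ)/def2-SVP to M06-2X/def2-TZVP//B3LYP-D3(BJ)/def2-SVP, in electronic energy in the gas phase, raises the barrier, counted from the separated molecules, by 5.3 kcal/mol. To finish the set: going from B3LYP-D3(BJ)/def2-SVP to PBE0-D3(BJ)/def2-SVP//B3LYP-D3(BJ)/def2-SVP, in electronic energy in the gas phase, lowers the barrier, counted from the separated molecules, by 2.5 kcal/mol.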